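`FC(F)[C:10]1=[C:3](Cl)[C:6](=[O:5])[C:7](=[O:4])[O:9]1`

I start with the drawing. The reactant is a five-membered ring. C7 carries O4 and C6 carries O5, and both are carbonyl groups side by side. C3 bears the chlorine. C10 bears the difluoromethyl group. O9 is bonded to both C10 and C7.

The step as drawn is `FC(F)[C:10]1=[C:3](Cl)[C:6](=[O:5])[C:7](=[O:4])[O:9]1>>[O+:4]#[C-:7].FC(F)[C:10](=[O:9])[C:3](Cl)=[C:6]=[O:5]`.

As drawn, from left to right, this step is a loss of carbon monoxide from a furan-2,3-dione to an alpha-oxoketene.

I read off the changes. O9-C7 breaks. C7-C6 breaks. C7 leaves with O4. C6-C3 rises to a double bond, C3-C10 drops to a single bond, O9-C10 rises to a double bond, and C7-O4 rises to a triple bond.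

What should this cost? The forecaster reasoned that C7-C6 and O9-C7 were the two weakest bonds in the ring. It argued that the new carbon-oxygen double bond at C10 would compensate for breaking O9-C7. The forecaster expected the chlorine and the difluoromethyl group to roughly cancel. The forecaster reasoned that the whole step would cost energy. It thought that a triple bond, a ketene and a ketone would be gained, and that two ring bonds and the cyclic conjugation would be lost.

Now I fix my terms: barriers are counted from the reactant at its lowest located minimum; unless something else is named they are given in electronic energy, in the gas phase, at ωB97M-V/def2-TZVP//B3LYP-D3(BJ)/def2-SVP.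

How high is the climb? The calculation finds a barrier of 28.7 kcal/mol in electronic energy above the reactant at its lowest located minimum at ωB97M-V/def2-TZVP//B3LYP-D3(BJ)/def2-SVP in the gas phase.

The blind forecast of 33.0 kcal/mol for the barrier in electronic energy above the reactant at its lowest located minimum at ωB97M-V/def2-TZVP//B3LYP-D3(BJ)/def2-SVP in the gas phase lies 4.3 kcal/mol over the calculated value.

From where do I count? The minimum at the reactant end of the path is a second zero. That zero gives a barrier of 27.9 kcal/mol in electronic energy above the minimum at the reactant end of the path at ωB97M-V/def2-TZVP//B3LYP-D3(BJ)/def2-SVP in the gas phase.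

Next I keep the geometries and change the method. With the saddle point and the minima on both sides kept as optimised at B3LYP-D3(BJ)/def2-SVP, the barrier in electronic energy above the reactant at its lowest located minimum in the gas phase comes to 28.6 kcal/mol at B3LYP-D3(BJ)/def2-SVP, 27.3 kcal/mol at B3LYP-D3(BJ)/6-31G(d), 30.7 kcal/mol at M06-2X/6-31G(d), 34.1 kcal/mol at ωB97X-D/def2-SVP and 28.7 kcal/mol at ωB97M-V/def2-TZVP.

Now I measure each against the geometry's own level. In electronic energy in the gas phase, the change from B3LYP-D3(BJ)/def2-SVP to B3LYP-D3(BJ)/6-31G(d)//B3LYP-D3(BJ)/def2-SVP lowers the barrier, counted from the reactant at its lowest located minimum, by 1.3 kcal/mol. In electronic energy in the gas phase, the change from B3LYP-D3(BJ)/def2-SVP to M06-2X/6-31G(d)//B3LYP-D3(BJ)/def2-SVP raises the barrier, counted from the reactant at its lowest located minimum, by 2.1 kcal/mol. In electronic energy in the gas phase, the change from B3LYP-D3(BJ)/def2-SVP to ωB97X-D/def2-SVP//B3LYP-D3(BJ)/def2-SVP raises the barrier, counted from the reactant at its lowest located minimum, by 5.5 kcal/mol.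

I add the solvents last, one at a time. Going from the gas phase to a conductor-like polarizable continuum model of toluene at B3LYP-D3(BJ)/def2-SVP, in electronic energy, raises the barrier, counted from the reactant at its lowest located minimum, by 1.4 kcal/mol, and going from the gas phase to the SMD (solvation model based on density) continuum model of toluene at B3LYP-D3(BJ)/def2-SVP, in electronic energy, raises the barrier, counted from the reactant at its lowest located minimum, by 2.4 kcal/mol.

Then the second solvent. Going from the gas phase to a conductor-like polarizable continuum model of acetonitrile at B3LYP-D3(BJ)/def2-SVP, in electronic energy, raises the barrier, counted from the reactant at its lowest located minimum, by 2.7 kcal/mol, and going from the gas phase to the SMD (solvation model based on density) continuum model of acetonitrile at B3LYP-D3(BJ)/def2-SVP, in electronic energy, raises the barrier, counted from the reactant at its lowest located minimum, by 4.0 kcal/mol.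

Where does the step lead? The step shows a reaction energy in electronic energy between the minima at the two ends of the path at B3LYP-D3(BJ)/def2-SVP in the gas phase that comes to 18.9 kcal/mol.

It also shows a reaction energy in electronic energy between the minima at the two ends of the path at ωB97M-V/def2-TZVP//B3LYP-D3(BJ)/def2-SVP in the gas phase that comes to 13.0 kcal/mol.

I count as well a reaction energy in electronic energy between the separate, relaxed molecules of the two sides at ωB97M-V/def2-TZVP//B3LYP-D3(BJ)/def2-SVP in the gas phase that comes to 14.2 kcal/mol.

The blind forecast of 6.0 kcal/mol for the reaction energy in electronic energy between the separate, relaxed molecules of the two sides at ωB97M-V/def2-TZVP//B3LYP-D3(BJ)/def2-SVP in the gas phase lies 8.2 kcal/mol under the calculated value.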